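Exam question: follow the step `C[C:8]#[N+:7][O-:9].CN(c1ccccc1)[C:3]#[N:1]>>CN(c1ccccc1)[c:3]1[o:9][n:7][c:8](C)[n:1]1` along its path, from the reactant end to the product end.

Answer: at the reactant end stand the two partners, `C[C:8]#[N+:7][O-:9]` and `CN(c1ccccc1)[C:3]#[N:1]`. In the first, C8 carries a methyl group and is triply bonded to N7; N7 bears a positive formal charge and is bonded to O9, which bears a negative formal charge. In the second, C3 is triply bonded to N1, and its other bond goes to a nitrogen that carries a methyl group and a phenyl ring. No bond joins the two partners in the drawing. The step drawn here, read from left to right, is a 1,3-dipolar cycloaddition of a nitrile oxide to a nitrile.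

Reading the two sides of the drawing, two bonds form: C8-N1 and O9-C3. The product `C[c:8]1[n:7][o:9][c:3](N(C)c2ccccc2)[n:1]1` holds a five-membered ring with a methyl group on one ring carbon and the nitrogen with its methyl and phenyl groups on the other. C8-N7 and N1-C3, triple bonds on the left of the drawing, are bonds of that ring on the right. N7 and O9 stay bonded to each other in that ring.

What the drawing leaves open is answered by the calculation. For the energies, the level is B3LYP-D3(BJ)/def2-SVP in the gas phase and the energies are given in electronic energy, unless something else is named; a barrier is counted from the complex of the two partners. For the bonds, by bond order is meant the Wiberg bond order in the IAO basis.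

Where does the transition state lie? The transition state lies at 26% of the stretch of the path in which the bonds change. How far have the forming bonds come there? In the calculation, the two forming bonds have made 21% of their change in bond order at the transition state, on average: by that measure (under 40% early, over 60% late) it is early; where it lies on the way, in per cent of the stretch, is another measure. The atoms to look at are C8 and N1, then O9 and C3: 25% into the stretch of the path in which the bonds change, the electronic energy at B3LYP-D3(BJ)/def2-SVP in the gas phase stands at 18.3 kcal/mol above the complex of the two partners; C8-N1 is 2.05 Å long (bond order 0.28), O9-C3 is 2.35 Å long (0.18).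

How high is the barrier of this step? The calculation finds a barrier of 18.3 kcal/mol in electronic energy above the complex of the two partners at B3LYP-D3(BJ)/def2-SVP in the gas phase. Beside it stands a barrier of 19.6 kcal/mol in electronic energy above the complex of the two partners at ωB97M-V/def2-TZVP//B3LYP-D3(BJ)/def2-SVP in the gas phase.

Do C8-N1 and O9-C3 change together or one after the other? Along the path O9-C3 lags behind C8-N1. For each bond, C8-N1 reaches half of its change at 43% of the stretch of the path in which the bonds change, and O9-C3 reaches half of its change at 64% of that stretch. The path runs in one stage.

Look again at C8 and N1, and at O9 and C3: 96% into the stretch of the path in which the bonds change, the electronic energy at B3LYP-D3(BJ)/def2-SVP in the gas phase stands at 37.3 kcal/mol below the complex of the two partners; C8-N1 is 1.40 Å long (bond order 1.18), O9-C3 is 1.49 Å long (0.98). The point at 96% of that stretch is not the path's end: its energy stands 13.9 kcal/mol above the minimum at the product end of the path. The step has a reaction energy in electronic energy between the minima at the two ends of the path at B3LYP-D3(BJ)/def2-SVP in the gas phase that comes to -51.2 kcal/mol.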